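Let us begin with the bonds that have to be made and broken in this step: `c1ccc([C:1]2(c3ccccn3)[N:9]=[N:8][CH2:3][S:5]2)nc1>>c1ccc([C-:1](c2ccccn2)[S+:5]=[CH2:3])nc1.[N:9]#[N:8]`. Read the left side with me. C1, N9, N8, C3 and S5 make up a five-membered ring, and C1 also carries two pyridine rings. What has to go? C3-N8 breaks and N9-C1 breaks, N8-N9 rises to a triple bond, and N8 and N9 leave the ring as dinitrogen. What stays behind? C3-S5 rises to a double bond, and on the right side C1 has a negative formal charge and S5 a positive one.

The step drawn here, read from left to right, is a loss of dinitrogen from a 2,5-dihydro-1,3,4-thiadiazole to a reactive thiocarbonyl ylide, which goes on to a thiirane in the Barton-Kellogg olefination.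

Now you have two open questions. How high is the barrier to this loss of dinitrogen, and how far does that number differ from one level to the next? Ask the same of the reaction energy. The saddle point and the minima on both sides were optimised at B3LYP-D3(BJ)/def2-SVP, and every other level you meet here is a single point on those geometries. Barriers are counted from the reactant at its lowest located minimum; unless something else is named they are given in electronic energy, in the gas phase, at B3LYP-D3(BJ)/def2-SVP.

Start with the geometry's own level, where the calculation finds a 19.8 kcal/mol barrier in electronic energy above the reactant at its lowest located minimum at B3LYP-D3(BJ)/def2-SVP in the gas phase. For the two sides of the step, you get a 0.9 kcal/mol reaction energy in electronic energy between the separate, relaxed molecules of the two sides at B3LYP-D3(BJ)/def2-SVP in the gas phase.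

Which barrier belongs to PBE0-D3(BJ)/def2-SVP? On those geometries, you find a 25.6 kcal/mol barrier in electronic energy above the reactant at its lowest located minimum at PBE0-D3(BJ)/def2-SVP//B3LYP-D3(BJ)/def2-SVP in the gas phase. Across the whole step, you read a 7.9 kcal/mol reaction energy in electronic energy between the separate, relaxed molecules of the two sides at PBE0-D3(BJ)/def2-SVP//B3LYP-D3(BJ)/def2-SVP in the gas phase. Set against B3LYP-D3(BJ)/def2-SVP, PBE0-D3(BJ)/def2-SVP//B3LYP-D3(BJ)/def2-SVP raises the barrier, counted from the reactant at its lowest located minimum, by 5.8 kcal/mol, both in electronic energy in the gas phase.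

Next comes the other basis set, at PBE0-D3(BJ)/def2-TZVP. Here you find a 22.4 kcal/mol barrier in electronic energy above the reactant at its lowest located minimum at PBE0-D3(BJ)/def2-TZVP//B3LYP-D3(BJ)/def2-SVP in the gas phase. The two sides are separated by a 0.6 kcal/mol reaction energy in electronic energy between the separate, relaxed molecules of the two sides at PBE0-D3(BJ)/def2-TZVP//B3LYP-D3(BJ)/def2-SVP in the gas phase. Set against B3LYP-D3(BJ)/def2-SVP, PBE0-D3(BJ)/def2-TZVP//B3LYP-D3(BJ)/def2-SVP raises the barrier, counted from the reactant at its lowest located minimum, by 2.6 kcal/mol, both in electronic energy in the gas phase.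

And M06-2X/def2-TZVP? This level has a 24.2 kcal/mol barrier in electronic energy above the reactant at its lowest located minimum at M06-2X/def2-TZVP//B3LYP-D3(BJ)/def2-SVP in the gas phase. For the step as a whole, it has a -3.5 kcal/mol reaction energy in electronic energy between the separate, relaxed molecules of the two sides at M06-2X/def2-TZVP//B3LYP-D3(BJ)/def2-SVP in the gas phase. Set against B3LYP-D3(BJ)/def2-SVP, M06-2X/def2-TZVP//B3LYP-D3(BJ)/def2-SVP raises the barrier, counted from the reactant at its lowest located minimum, by 4.4 kcal/mol, both in electronic energy in the gas phase.

One level remains, ωB97M-V/def2-TZVP. On the same geometries, it gives a 26.6 kcal/mol barrier in electronic energy above the reactant at its lowest located minimum at ωB97M-V/def2-TZVP//B3LYP-D3(BJ)/def2-SVP in the gas phase. Its figure for the two sides is a 0.4 kcal/mol reaction energy in electronic energy between the separate, relaxed molecules of the two sides at ωB97M-V/def2-TZVP//B3LYP-D3(BJ)/def2-SVP in the gas phase. Set against B3LYP-D3(BJ)/def2-SVP, ωB97M-V/def2-TZVP//B3LYP-D3(BJ)/def2-SVP raises the barrier, counted from the reactant at its lowest located minimum, by 6.8 kcal/mol, both in electronic energy in the gas phase.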